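`O=[c:8]1[o:2][n:5][c:4](-[c:1]2ccc(C3OCCO3)nc2)[o:6]1>>O=[C:8]=[O:2].c1c[c:1]([N:5]=[C:4]=[O:6])cnc1C1OCCO1`

`O=[c:8]1[o:2][n:5][c:4](-[c:1]2ccc(-c3ncco3)nc2)[o:6]1>>O=[C:8]=[O:2].c1coc(-c2cc[c:1]([N:5]=[C:4]=[O:6])cn2)n1`

The two reactions shown share their class: either one, taken from left to right as drawn, is a loss of carbon dioxide from a dioxazolone to an isocyanate (the Lossen type).

One group is changed between the two structures: the 1,3-dioxolan-2-yl member carries a dioxolane ring where the oxazol-2-yl member carries an oxazole ring, each joined through the ring carbon that lies between its two heteroatoms. The left-hand side of either reaction is one molecule: a pyridine with a five-membered dioxazolone ring on one carbon and the changed group on the carbon para to it, next to the pyridine nitrogen. The right-hand side is two molecules: carbon dioxide, built from C8, O2 and the carbonyl oxygen on C8, and a pyridyl isocyanate, with the chain C1, N5, C4, O6. In both reactions the right-hand side has a new bond, C1-N5. C1-C4 is lost, N5-O2 is lost and C8-O6 is lost. C4-O6 rises to a double bond, and O2-C8 rises to a double bond. In both members the changed group lies further off from the atoms whose bonds change: it stands three ring bonds from C1 on each side, with C1 holding C4 on the left-hand side and N5 on the right-hand side.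

The structures of reactants and products were optimised once, at B3LYP-D3(BJ)/def2-SVP, and their harmonic frequencies come from that level too; the four reaction energies are computed at B3LYP-D3(BJ)/def2-SVP for the gas phase; reaction energies are ranked with their signs, the more negative being the lower, and not ranked at 1.0 kcal/mol or less apart; for both members the reaction energy is taken between the separate, relaxed molecules of the two sides, right-hand side less left-hand side; in the free energies the temperature is 298.15 K and each molecule is an ideal gas at 1 atm; both reactions split one molecule into two; the entropy gained with the new free motion enters only the free energy, with a minus sign.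

The 1,3-dioxolan-2-yl member's reaction energy in electronic energy amounts to -41.9 kcal/mol, the oxazol-2-yl member's to -42.0 kcal/mol: too close to call, the difference being 0.1 kcal/mol.

Taken in free energy, the reaction energy is -57.1 kcal/mol in the 1,3-dioxolan-2-yl member's case and -56.0 kcal/mol in the oxazol-2-yl member's: a difference of 1.1 kcal/mol, and the 1,3-dioxolan-2-yl member lies lower.

The difference, the oxazol-2-yl member's reaction energy less the 1,3-dioxolan-2-yl member's, is what a formal exchange would cost or give: the oxazol-2-yl member's reaction forwards together with the 1,3-dioxolan-2-yl member's backwards.

The 1,3-dioxolan-2-yl member's reaction energy shifts by -15.2 kcal/mol between electronic energy and free energy; the oxazol-2-yl member's shifts by -14.0 kcal/mol; the difference was -0.1 kcal/mol and becomes +1.1 kcal/mol: a change of 1.2 kcal/mol.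

For 269 pairs from 190 reactions of the class, the median sizes are 14.1 kcal/mol for the shift of a reaction energy and 0.3 kcal/mol for the change of a difference; in eight pairs out of ten the change stays at 0.6 kcal/mol or less; a lower member is named in electronic energy in 104 pairs; in free energy that member stays lower in 93, gives way in none, and the call is too close in 11; this pair was itself counted.

For a pair of the class that was not counted, the difference in electronic energy serves as the estimate in free energy, to within 0.6 kcal/mol eight times out of ten; in 93 of the 104 ranked pairs the lower member stays the same; the 0.3 kcal/mol of a difference compares with 14.1 kcal/mol for a reaction energy on its own: at least double; whether the harmonic treatment is right in itself, these counts do not say.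

In this pair the difference changes by 1.2 kcal/mol, outside the rule's 0.6 kcal/mol; in electronic energy no lower member can be named, while in free energy the 1,3-dioxolan-2-yl member lies lower.

How often such an estimate holds was counted on some computed cases of the class; for further cases it may hold less often.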